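`C[c:8]1[n:7][n:3][cH:4][n:5][n:9]1.C/[CH:6]=[CH:10]/C`

In both reactions the same ring, `C[c:8]1[n:7][n:3][cH:4][n:5][n:9]1`, takes up an alkene across its two ring carbons: C8, which carries a methyl group, and C4, which carries hydrogen. Both alkenes carry a methyl group on C10. In the same step C8-C6 and C4-C10 form, C6-C10 drops to a single bond, and N7-N3 and N9-N5 rise to double bonds. The one change sits on the other alkene carbon: C6 bears a methyl group in the methyl member, `C/[CH:6]=[CH:10]/C`, and a nitro group in the nitro member, `C/[CH:10]=[CH:6]/[N+](=O)[O-]`. C6 is an atom that gains a bond, the new bond C8-C6. How high is each barrier? How far has C8-C6 come at the transition state, and how far C4-C10, the bond at the other end of the alkene? What charge sits on each reacting carbon? Where does each reaction end?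

The barrier comes first. Unless something else is named, an energy here is an electronic energy at ωB97M-V/def2-TZVP on geometries from B3LYP-D3(BJ)/def2-SVP in the gas phase, and a barrier is counted from the separated molecules. For the group on C6, going from the methyl member to the nitro member raises the barrier in electronic energy above the separated molecules at ωB97M-V/def2-TZVP//B3LYP-D3(BJ)/def2-SVP in the gas phase by 2.8 kcal/mol, from 14.5 kcal/mol to 17.3 kcal/mol.

The transition states are next. Charges are IAO charges and bond orders are Wiberg bond orders in the IAO basis, at B3LYP-D3(BJ)/def2-SVP. C8-C6 is the bond at the changed carbon, and C4-C10 is the second to ask about. Within the methyl member, at the transition state of the methyl member, C4-C10 and C8-C6 are about equally far along. Set beside each other, the two members are about the same in the share of its change in bond order that C8-C6 has made, the share of its change in bond order that C4-C10 has made, the charge on C4, the charge on C6 and the charge on C10, all at the transition state. One reacting carbon stands outside that list, the ring carbon C8. The calculation places C8 with a charge of 0.18 e at the transition state of the methyl member, beside C8 with a charge of 0.20 e at the transition state of the nitro member.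

Each reaction closes to a bicyclic product in which C6 and C10 span C8 and C4. Where the step ends, the reaction energy in electronic energy between the separate, relaxed molecules of the two sides at ωB97M-V/def2-TZVP//B3LYP-D3(BJ)/def2-SVP in the gas phase for the nitro member, -21.5 kcal/mol, is higher than that for the methyl member, -25.3 kcal/mol. Last, the barriers once more: the barrier in electronic energy above the separated molecules at B3LYP-D3(BJ)/def2-SVP in the gas phase for the nitro member, 12.7 kcal/mol, is higher than that for the methyl member, 10.4 kcal/mol.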